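`C/[N+:2]([O-:6])=[CH:5]/c1ccccc1F.FC(F)(F)[C:1]#[CH:7]`

The ring in which the bonds change has five atoms: C5, N2 and O6 from one molecule, C1 and C7 from the other. The first molecule, `C/[N+:2]([O-:6])=[CH:5]/c1ccccc1F`, is a nitrone. N2 carries a methyl group and a formal positive charge, O6 carries a formal negative charge, and N2 is double-bonded to C5. C5 bears one hydrogen and a phenyl ring with fluorine on the carbon next to the point of attachment. The second molecule, `FC(F)(F)[C:1]#[CH:7]`, is a terminal alkyne. C7 carries a hydrogen, C1 carries the trifluoromethyl group, and the two carbons are joined by a triple bond.

The product is `C[N:2]1[O:6][CH:7]=[C:1](C(F)(F)F)[C@H:5]1c1ccccc1F`. Two new bonds form in it: C5-C1 and O6-C7. C5 pairs with C1 and O6 pairs with C7, so the trifluoromethyl group ends up on the ring carbon next to the one bearing the fluorophenyl group, and the remaining vinylic hydrogen ends up on the carbon attached to oxygen. C5-N2 drops to a single bond, and C1-C7 is drawn as a double bond. The product ring runs N2, O6, C7, C1, C5 and back to N2. The formal charges on N2 and O6 are gone, the methyl group stays on N2, and C5 is now a stereocentre.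

Three questions are open. How high is the barrier? Where on the path does the transition state lie? Do the two new bonds change together or one after the other?

Energies are given in electronic energy at B3LYP-D3(BJ)/def2-SVP in the gas phase, unless something else is named, and a barrier is counted from the complex of the two partners. The bond orders are of Wiberg's kind, in the IAO basis.

Two contacts across the ring are the things to look at along the path: C5 with C1, and O6 with C7. 24% into the stretch of the path in which the bonds change, the electronic energy at B3LYP-D3(BJ)/def2-SVP in the gas phase stands at 11.6 kcal/mol above the complex of the two partners; C5-C1 is 2.48 Å long (bond order 0.13), O6-C7 is 2.18 Å long (0.20).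

Next to look at is the saddle point itself, where the ring of five reacting atoms is at the top of the path. The calculation assigns it a barrier in electronic energy above the complex of the two partners at B3LYP-D3(BJ)/def2-SVP in the gas phase that comes to 14.3 kcal/mol. Beside it stands a barrier in electronic energy above the complex of the two partners at ωB97M-V/def2-TZVP//B3LYP-D3(BJ)/def2-SVP in the gas phase that comes to 16.3 kcal/mol. As for its place, the transition state lies at 42% of the stretch of the path in which the bonds change, and judged by how far the bond changes have come, the transition state is early.

The question of sequence remains, and each new bond can be placed by where it reaches the middle of its change. C5-C1 reaches half of its change at 58% of the stretch of the path in which the bonds change, and O6-C7 reaches half of its change at 55% of that stretch. Along the path the bonds change in one stage.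

The product end of the stretch remains to be inspected. There C5 and C1 are neighbours in the closed ring, and so are O6 and C7. 100% into the stretch of the path in which the bonds change, the electronic energy at B3LYP-D3(BJ)/def2-SVP in the gas phase stands at 30.3 kcal/mol below the complex of the two partners; C5-C1 is 1.60 Å long (bond order 0.92), O6-C7 is 1.39 Å long (1.06).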